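The bonds to be made and broken can be read from the labelled reaction `C[C:6]#[N+:2][N-:7][C:9](CC#N)=[CH2:3]>>C[C:6]1=[N:2][N:7]=[C:9](CC#N)[CH2:3]1`. C6-C3 forms, and it is the one new bond of the drawing; no bond breaks. Three drawn bonds change their multiplicity with it. C6-N2 drops from a triple to a double bond. N7-C9 rises to a double bond. C9-C3 drops to a single bond.

The atoms at the two ends of the new bond are easy to place. C6 is the carbon of the triple bond to N2 and carries a methyl group. C3 is the methylene end of the double bond to C9, and C9 also carries the cyanomethyl group, the chain that ends in the cyano group. N7 stands between N2 and C9. The atoms C6, N2, N7, C9 and C3 form an open chain in the reactant `[CH2:3]=[C:9](CC#N)[N-:7][N+:2]#[C:6]C`. In that reactant N2 bears the formal positive charge and N7 the formal negative charge. The product `CC1=NN=C(CC#N)C1` bears no formal charge and holds a five-membered ring.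

The step drawn here, read from left to right, is a 1,5-electrocyclisation of an N-vinyl nitrile imine.

What the drawing leaves open is the path between these two structures. Two conventions come in here. Energies are given in electronic energy at B3LYP-D3(BJ)/def2-SVP in the gas phase, unless something else is named, and a barrier is counted from the minimum at the reactant end of the path. By bond order is meant the Wiberg bond order in the IAO basis, by charge the IAO charge. The path runs in one stage.

The distance to watch on the climb is C6-C3, between the carbon of the triple bond and the methylene end. 25% into the stretch of the path in which the bonds change, the electronic energy at B3LYP-D3(BJ)/def2-SVP in the gas phase stands at 18.8 kcal/mol above the minimum at the reactant end of the path; C6-C3 is 2.43 Å long (bond order 0.28).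

Where does the transition state lie? The transition state lies at 30% of the stretch of the path in which the bonds change.

How high does the path stand at that saddle point? The calculation gives a 19.1 kcal/mol barrier in electronic energy above the minimum at the reactant end of the path at B3LYP-D3(BJ)/def2-SVP in the gas phase. Beside it stands a 16.1 kcal/mol barrier in electronic energy above the minimum at the reactant end of the path at ωB97M-V/def2-TZVP//B3LYP-D3(BJ)/def2-SVP in the gas phase.

How far has the bond change come at that saddle point? Judged by how far the bond change has come at the transition state, 28% (under 40% early, over 60% late), the transition state is early; the per cent of the stretch says where it lies on the way, which is another measure.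

And where along the stretch does the new bond C6-C3 reach the midpoint of its change? C6-C3 is half changed at 47% of the stretch of the path in which the bonds change.

The atoms to look at now are again C6 and C3, with N2 and C9 as their neighbours in the ring. 95% into the stretch of the path in which the bonds change, the electronic energy at B3LYP-D3(BJ)/def2-SVP in the gas phase stands at 19.9 kcal/mol below the minimum at the reactant end of the path; C6-C3 is 1.70 Å long (bond order 0.94). The point at 95% of that stretch is not the path's end: its energy stands 17.4 kcal/mol above the minimum at the product end of the path. The step has a -37.3 kcal/mol reaction energy in electronic energy between the minima at the two ends of the path at B3LYP-D3(BJ)/def2-SVP in the gas phase. On the same geometries the more reliable ωB97M-V/def2-TZVP gives this step a reaction energy of -47.9 kcal/mol.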